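The groups at the reacting atoms can be read directly from the drawing. In `c1ccc([C:7]#[N+:3][S-:1])cc1`, a phenyl ring sits on C7, C7 is drawn triple-bonded to N3, and N3 carries the formal positive charge, while S1 at the end of the chain carries the formal negative charge. In `COC[C:6]#[CH:2]`, C2 is the terminal carbon of the alkyne and bears a hydrogen, whereas C6 bears a methoxymethyl group. The oxygen of that group stands one carbon away from C6. The reaction as drawn is `c1ccc([C:7]#[N+:3][S-:1])cc1.COC[C:6]#[CH:2]>>COC[c:6]1[c:7](-c2ccccc2)[n:3][s:1][cH:2]1`.

As drawn, from left to right, this step is a 1,3-dipolar cycloaddition of a nitrile sulfide to an alkyne.

Two bonds form, C7-C6 and S1-C2. The drawn product `COC[c:6]1[cH:2][s:1][n:3][c:7]1-c1ccccc1` carries a five-membered ring that holds one sulfur, one nitrogen and three carbons. C7-N3 and C6-C2, each drawn triple on the left, are ring bonds on the right. In that ring the phenyl group stays on C7, the methoxymethyl group stays on C6 and the hydrogen stays on C2, so the two substituents end up on adjacent ring carbons. The phenyl ring and the methoxy end take part in neither new bond.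

All of this comes from the drawing alone, and the energies and bond orders along the way have to come from the calculation. Unless something else is named, an energy here is an electronic energy at B3LYP-D3(BJ)/def2-SVP in the gas phase and a barrier is counted from the complex of the two partners. Bond orders are Wiberg bond orders in the IAO basis.

Where along the path does the transition state lie? The transition state lies at 25% of the stretch of the path in which the bonds change. The atoms to look at there are C7 and C6 on one side, S1 and C2 on the other. Once 25% of the stretch of the path in which the bonds change lies behind, the electronic energy at B3LYP-D3(BJ)/def2-SVP in the gas phase has come to 14.1 kcal/mol above the complex of the two partners; C7-C6 measures 2.33 Å (bond order 0.23), S1-C2 measures 2.66 Å (0.26).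

How high is the barrier of this step? The calculation gives a barrier that comes to 14.1 kcal/mol in electronic energy above the complex of the two partners at B3LYP-D3(BJ)/def2-SVP in the gas phase, and beside it stands a barrier that comes to 16.6 kcal/mol in electronic energy above the complex of the two partners at ωB97M-V/def2-TZVP//B3LYP-D3(BJ)/def2-SVP in the gas phase.

What is the position of the transition state in terms of bond order? At the transition state the two forming bonds stand, on average, at 20% of their change in bond order; under 40% counts as early and over 60% as late, so it is early; the per cent of the stretch measures something else, the place on the way.

Then the bonds to look at are C7-C6 and S1-C2. Once 97% of the stretch of the path in which the bonds change lies behind, the electronic energy at B3LYP-D3(BJ)/def2-SVP in the gas phase has come to 54.5 kcal/mol below the complex of the two partners; C7-C6 measures 1.48 Å (bond order 1.15), S1-C2 measures 1.86 Å (1.11).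

The point at 97% of that stretch is not the path's end: its energy stands 18.2 kcal/mol above the minimum at the product end of the path. The calculation gives a reaction energy that comes to -72.7 kcal/mol in electronic energy between the minima at the two ends of the path at B3LYP-D3(BJ)/def2-SVP in the gas phase.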